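I begin with the drawing: `N#C[C:6]([O:8][CH2:1][CH:9]=[CH2:4])=[S:3]>>N#C[C:6](=[O:8])[S:3][CH2:4][CH:9]=[CH2:1]`. C6 carries the cyano group and is bonded to O8 and S3. The allyl chain sits on O8 through C1, and C4 is its far end. C9 and C4 share the double bond. So S3-C4 forms and O8-C1 breaks. C6-O8 rises to a double bond, and S3-C6 drops to a single bond. C1-C9 rises to a double bond, and C9-C4 drops to a single bond. As drawn, from left to right, this step is a concerted [3,3] rearrangement of an O-allylic thiono compound to the S-allylic thiolo compound.

How high is the climb, and where does it end? The forecaster reasoned that no charges or radicals would be made. It reasoned that the barrier would depend on how well organised the ring of six atoms could be. It expected the cyano group to make O8-C1 easier to stretch. The forecaster judged that a boat ring should cost more than a chair ring. The forecaster argued that a carbon-oxygen double bond should be much better than a carbon-sulfur double bond. It thought that sulfur would sit comfortably in its new single bond. It concluded that the product should lie below the reactant.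

Now I need a number. What follows is electronic energy at ωB97M-V/def2-TZVP on geometries from B3LYP-D3(BJ)/def2-SVP in the gas phase wherever nothing else is named, with each barrier counted from the reactant at its lowest located minimum. The saddle point stands at a barrier of 30.1 kcal/mol in electronic energy above the reactant at its lowest located minimum at ωB97M-V/def2-TZVP//B3LYP-D3(BJ)/def2-SVP in the gas phase. On the height of this climb, the blind forecast of 27.0 kcal/mol for the barrier in electronic energy above the reactant at its lowest located minimum at ωB97M-V/def2-TZVP//B3LYP-D3(BJ)/def2-SVP in the gas phase came out 3.1 kcal/mol too low.

I take the kinds of energy one at a time. The first entry on my list is a barrier of 28.5 kcal/mol in electronic energy with zero-point energy above the reactant at its lowest located minimum at ωB97M-V/def2-TZVP//B3LYP-D3(BJ)/def2-SVP in the gas phase. Enthalpy comes next, with a barrier of 28.3 kcal/mol in enthalpy above the reactant at its lowest located minimum at ωB97M-V/def2-TZVP//B3LYP-D3(BJ)/def2-SVP in the gas phase. I move on and write down a barrier of 29.1 kcal/mol in free energy (harmonic, 1 atm) above the reactant at its lowest located minimum at ωB97M-V/def2-TZVP//B3LYP-D3(BJ)/def2-SVP in the gas phase. The treatment of the low modes gives a barrier of 28.9 kcal/mol in free energy (low modes after Grimme, 1 atm) above the reactant at its lowest located minimum at ωB97M-V/def2-TZVP//B3LYP-D3(BJ)/def2-SVP in the gas phase.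

One choice remains. The standard state of a free energy for a dissolved species is the reference concentration at which that species is counted. The harmonic entry becomes a barrier of 29.1 kcal/mol in free energy (harmonic, 1 M) above the reactant at its lowest located minimum at ωB97M-V/def2-TZVP//B3LYP-D3(BJ)/def2-SVP in the gas phase. The entry with the low modes becomes a barrier of 28.9 kcal/mol in free energy (low modes after Grimme, 1 M) above the reactant at its lowest located minimum at ωB97M-V/def2-TZVP//B3LYP-D3(BJ)/def2-SVP in the gas phase.

Now I hold the structures still and swap the method. Keeping the structures of the saddle point and of the minima on both sides as B3LYP-D3(BJ)/def2-SVP gave them, the barrier in electronic energy above the reactant at its lowest located minimum in the gas phase is 25.7 kcal/mol at B3LYP-D3(BJ)/def2-SVP, 31.9 kcal/mol at M06-2X/6-31G(d), 30.0 kcal/mol at ωB97X-D/def2-TZVP and 30.1 kcal/mol at ωB97M-V/def2-TZVP. I check the first swap: going from B3LYP-D3(BJ)/def2-SVP to M06-2X/6-31G(d)//B3LYP-D3(BJ)/def2-SVP, in electronic energy in the gas phase, raises the barrier, counted from the reactant at its lowest located minimum, by 6.2 kcal/mol. I check the second: going from B3LYP-D3(BJ)/def2-SVP to ωB97X-D/def2-TZVP//B3LYP-D3(BJ)/def2-SVP, in electronic energy in the gas phase, raises the barrier, counted from the reactant at its lowest located minimum, by 4.3 kcal/mol.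

Solvent comes last, one continuum at a time. Going from the gas phase to a conductor-like polarizable continuum model of toluene at B3LYP-D3(BJ)/def2-SVP, in electronic energy, lowers the barrier, counted from the reactant at its lowest located minimum, by 1.6 kcal/mol. Next I note that going from the gas phase to the SMD (solvation model based on density) continuum model of toluene at B3LYP-D3(BJ)/def2-SVP, in electronic energy, lowers the barrier, counted from the reactant at its lowest located minimum, by 1.8 kcal/mol. I switch the medium, and going from the gas phase to a conductor-like polarizable continuum model of acetonitrile at B3LYP-D3(BJ)/def2-SVP, in electronic energy, lowers the barrier, counted from the reactant at its lowest located minimum, by 3.0 kcal/mol. My last entry here is that going from the gas phase to the SMD (solvation model based on density) continuum model of acetonitrile at B3LYP-D3(BJ)/def2-SVP, in electronic energy, lowers the barrier, counted from the reactant at its lowest located minimum, by 3.4 kcal/mol.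

That leaves the destination. The path has a reaction energy of -9.8 kcal/mol in electronic energy between the minima at the two ends of the path at B3LYP-D3(BJ)/def2-SVP in the gas phase. The same path shows a reaction energy of -12.0 kcal/mol in electronic energy between the minima at the two ends of the path at ωB97M-V/def2-TZVP//B3LYP-D3(BJ)/def2-SVP in the gas phase. The two sides have a reaction energy of -12.0 kcal/mol in electronic energy between the separate, relaxed molecules of the two sides at ωB97M-V/def2-TZVP//B3LYP-D3(BJ)/def2-SVP in the gas phase. The blind forecast of -17.0 kcal/mol for the reaction energy in electronic energy between the separate, relaxed molecules of the two sides at ωB97M-V/def2-TZVP//B3LYP-D3(BJ)/def2-SVP in the gas phase came out 5.0 kcal/mol too low.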